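The forecaster's first thought, seeing the structures, would be that an alkyl group is being asked to migrate. Let us put the reactant on the board: `C[C-:5]=[N+:3]=[C:2](N)[CH:7](N)[CH2:9]C`. As drawn, C5 carries the formal negative charge and N3 the formal positive one, and the chain runs C5, N3, C2, C7. The ethyl group hangs on C7 through its methylene carbon C9. The product is `C/[C:5](=[N:3]/[C:2](N)=[CH:7]/N)[CH2:9]C`, with no formal charges left. C9-C7 breaks and C9-C5 forms, and that is the whole of the connectivity change.

Now the reasoning that somebody would go through with only these drawings at hand. The forecaster reasoned that a saturated carbon should be a poor migrating group. It reasoned that C9 would have to be partly bonded to C5 and to C7 at once, and that such a carbon would have no orbital to spread out the electrons of the breaking bond. The forecaster thought the amino groups on C7 and on C2 might help somewhat, but it judged that they would leave the cost of a tight cyclic arrangement around a carbon migrant in place. A high barrier was therefore expected, even though the loss of the formal charges should release energy. For the geometry, the forecaster pictured C9 roughly midway between the two termini. The contact to C5 was expected to be slightly the shorter of the two, since the forecaster thought of C5 as an anionic carbon and of the step as energy-releasing, though the second reason mistakenly runs Hammond's postulate backwards: a downhill step favours an earlier transition state with a longer forming bond. The forecaster concluded that the transition state would be central, because it expected both partial bonds to be similarly stretched and the cumulene to reorganise along with the shift.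

So much for the drawings; we turn to the optimised saddle point and walk around C9. The bond being made comes out as C9-C5 measuring 2.33 Å at the transition state, against C9-C5 measuring 1.52 Å at the product end of the path. On this distance, the blind forecast of 2.20 Å for C9-C5 at the transition state is 0.13 Å shorter than the calculated value and counts as a hit. Then the other side of the migrating carbon. We start from C9-C7 measuring 1.54 Å at the reactant end of the path, and the saddle point has C9-C7 measuring 2.12 Å at the transition state. For the departing contact, the forecast of 2.25 Å for C9-C7 is 0.13 Å longer than the calculated value and counts as a hit. Setting the two side by side, C9-C7 at the transition state, 2.12 Å, is shorter than C9-C5, 2.33 Å. The guess that the contact to C5 would be the shorter of the two did not hold. The vibrational analysis shows a single imaginary frequency of 559i cm-1, and of the stretching of the two forming and breaking bonds in the imaginary mode, C9-C7 makes up 62%.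

Next we ask how high all this sits. A word on conventions before any energy goes on the board: what follows is electronic energy at ωB97M-V/def2-TZVP on geometries from B3LYP-D3(BJ)/def2-SVP in the gas phase wherever nothing else is named, with each barrier counted from the minimum at the reactant end of the path. The end points are separated by a -32.6 kcal/mol reaction energy in electronic energy between the minima at the two ends of the path at ωB97M-V/def2-TZVP//B3LYP-D3(BJ)/def2-SVP in the gas phase. For the climb we can look across the functionals we have. There is a barrier in electronic energy above the minimum at the reactant end of the path at B3LYP-D3(BJ)/def2-SVP in the gas phase that comes to 47.9 kcal/mol. There is also a barrier in electronic energy above the minimum at the reactant end of the path at M06-2X/def2-TZVP//B3LYP-D3(BJ)/def2-SVP in the gas phase that comes to 52.0 kcal/mol. And the one we keep as our reference is a barrier in electronic energy above the minimum at the reactant end of the path at ωB97M-V/def2-TZVP//B3LYP-D3(BJ)/def2-SVP in the gas phase that comes to 51.2 kcal/mol. The blind forecast of 40.0 kcal/mol for the barrier in electronic energy above the minimum at the reactant end of the path at ωB97M-V/def2-TZVP//B3LYP-D3(BJ)/def2-SVP in the gas phase lies 11.2 kcal/mol under the calculated value.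

What remains is how far the electrons have moved when C9 is at the top. One more convention: by bond order is meant the Wiberg bond order in the IAO basis, by charge the IAO charge, at B3LYP-D3(BJ)/def2-SVP. Around the migrating carbon we find C9-C5 with a bond order of 0.36 at the transition state and C9-C7 with a bond order of 0.48. Along the chain the calculation has C2-C7 with a bond order of 1.21 and C2-N3 with a bond order of 1.36. Expressed as progress, C9-C5 stands at 36% of its change in bond order, while C9-C7 stands at 52% of its change in bond order. Averaged, the two forming and breaking bonds have made 44% of their change in bond order on average, and the analysis assigns a synchronicity of 0.81 at the transition state. As to the course of the path, the path runs in one stage. The charges are worth a glance too. C9 carries -0.24 e on C9 at the reactant end of the path and then -0.30 e on C9 at the transition state. On the receiving carbon we read -0.13 e on C5 at the reactant end of the path and 0.00 e on C5 at the transition state. That leaves the place of the saddle point along the way from reactant to product: the blind forecast that the transition state would be central holds: this is a central transition state.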